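I start with the drawing, `O=[CH:3][CH2:7][C:9](O)=[O:4]`. C3 is an aldehyde carbon. It carries its own oxygen and one hydrogen. C7 is the methylene carbon next to it. C7 sits between C3 and C9. C9 is the carbon of the carboxylic acid group. It holds a hydroxyl group and the doubly bonded O4.

Now the product, `O=[CH:3][O:4][C:9](O)=[CH2:7]`. The formyl group has left carbon and sits on oxygen. I list the changes one at a time. C7-C3 breaks. C3-O4 forms. C9-O4 drops to a single bond. C7-C9 rises to a double bond. The hydroxyl group stays on C9 throughout. The oxygen of the formyl group stays on C3.

I trace the reacting atoms: C3, C7, C9, O4, and back to C3. At the saddle point these atoms form a ring of four atoms. I commit to that picture: a formyl group handed from C7 to O4 across C9.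

The open questions are about energy. How high is the barrier at the level that found the geometries? What do the other levels give as single points on those same optimised structures? How far does each one differ?

A convention comes before any number: what follows is electronic energy at B3LYP-D3(BJ)/def2-SVP in the gas phase wherever nothing else is named, with each barrier counted from the minimum at the reactant end of the path.

For the climb itself the calculation finds a barrier in electronic energy above the minimum at the reactant end of the path at B3LYP-D3(BJ)/def2-SVP in the gas phase that comes to 56.0 kcal/mol. Between the two ends of the path lies a reaction energy in electronic energy between the minima at the two ends of the path at B3LYP-D3(BJ)/def2-SVP in the gas phase that comes to 19.1 kcal/mol.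

Next I take the level with the same basis set. Here I get a barrier in electronic energy above the minimum at the reactant end of the path at B3LYP/def2-SVP//B3LYP-D3(BJ)/def2-SVP in the gas phase that comes to 56.4 kcal/mol. As for the difference, in electronic energy in the gas phase, the change from B3LYP-D3(BJ)/def2-SVP to B3LYP/def2-SVP//B3LYP-D3(BJ)/def2-SVP moves the barrier, counted from the minimum at the reactant end of the path, by 0.4 kcal/mol, which counts as about the same. The ends of the path are separated by a reaction energy in electronic energy between the minima at the two ends of the path at B3LYP/def2-SVP//B3LYP-D3(BJ)/def2-SVP in the gas phase that comes to 19.1 kcal/mol.

Then the remaining level. The single points yield a barrier in electronic energy above the minimum at the reactant end of the path at ωB97M-V/def2-TZVP//B3LYP-D3(BJ)/def2-SVP in the gas phase that comes to 57.3 kcal/mol. The step comes with a reaction energy in electronic energy between the minima at the two ends of the path at ωB97M-V/def2-TZVP//B3LYP-D3(BJ)/def2-SVP in the gas phase that comes to 20.8 kcal/mol. For the barrier, in electronic energy in the gas phase, the change from B3LYP-D3(BJ)/def2-SVP to ωB97M-V/def2-TZVP//B3LYP-D3(BJ)/def2-SVP raises the barrier, counted from the minimum at the reactant end of the path, by 1.3 kcal/mol.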